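What does the step `C[C:8]#[N+:2][N-:9]/[C:6](C)=[N:7]/Cc1ccccc1>>C[c:8]1[n:2][n:9][c:6](C)[n:7]1Cc1ccccc1` do to its atoms, and how high is its barrier?

The bonds to account for are these: C8-N7 has to be made, nothing has to be cut, and N9-C6, C8-N2 and C6-N7 change their order. Take the reactant as drawn. Five atoms form a chain: C8, N2, N9, C6, N7. C8 carries a methyl group and is triply bonded to N2. N2 bears the formal positive charge and is singly bonded to N9, which bears the formal negative charge, and this stretch of the chain is a nitrile imine. N9 is singly bonded to C6. C6 carries the second methyl group and is doubly bonded to N7. N7 carries the benzyl group and a lone pair, and it has no bond to C8.

The new bond C8-N7 joins the two ends of the chain, so a ring closes. The product as drawn is a five-membered ring of three nitrogens and two carbons, a triazole. Write that ring with localised bonds and the bookkeeping is plain. C8-N2 drops from a triple to a double bond. N9-C6 rises to a double bond. C6-N7 drops to a single bond, which leaves N7 with three single bonds: to C6, to C8 and to the benzyl group. The nitrogen-nitrogen bond is drawn single on both sides. N2 and N9 end with no formal charge, and the product as drawn has none anywhere. No hydrogen moves, and the two methyl groups and the benzyl group stay on C8, C6 and N7. Reactant and product are therefore isomers, and the whole event is the closure of one molecule onto itself, with one bond formed and none broken.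

Each number in a solvent rests on single points at the gas-phase geometries, in electronic energy at B3LYP-D3(BJ)/def2-SVP, and is set against the gas phase; the barrier is counted from the minimum at the reactant end of the path; up to 0.5 kcal/mol counts as about the same. The calculation finds a barrier of 4.8 kcal/mol in the gas phase. With the conductor-like model, acetonitrile raises the barrier by 0.7 kcal/mol; toluene raises it by 0.4 kcal/mol: the second counts as about the same as in the gas phase. With SMD, acetonitrile raises the barrier by 1.0 kcal/mol; toluene raises it by 0.7 kcal/mol. Which of the two continuum models is used, the conductor-like one or SMD, moves the barrier by no more than 0.5 kcal/mol for either solvent. The charges are IAO charges. The labelled atoms are the five chain atoms C8, N2, N9, C6 and N7 as drawn: C8-N7 forms, N9-C6 rises to a double bond, C8-N2 drops to a double bond and C6-N7 drops to a single bond. The labelled atoms bear about as much charge, whatever its sign, at the transition state as at the reactant end of the path. In every 100 steps computed alike whose labelled atoms bear about as much charge, signs aside, at the transition state, acetonitrile in the conductor-like model lowers the barrier in 46, raises it in 18 and leaves it about the same in 36: this step belongs to the 18 with the higher barrier; in SMD acetonitrile raises this step's barrier.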